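On seeing `C[S:7]CC1CCC1.CC(=O)[CH2:9][Br:5]>>CC(=O)[CH2:9][S@+:7](C)CC1CCC1.[Br-:5]`, the forecaster reasoned that two neutral molecules would separate charge on their way to an ion pair, and that a polar medium should matter to the height of the barrier.

As drawn, from left to right, this step is a bimolecular alkylation of a sulfide by an alkyl halide to a sulfonium salt. Here partner A is `C[S:7]CC1CCC1`, which bears S7, and partner B is `CC(=O)[CH2:9][Br:5]`, which bears Br5 and C9. The drawing shows S7 carrying a methyl group and a cyclobutylmethyl group, and C9 is a methylene carbon between the carbonyl carbon and Br5. Partner A holds a four-membered carbon ring. S7-C9 forms and C9-Br5 breaks, so the sulfur ends with three carbon neighbours and a formal positive charge, while bromine leaves as an anion.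

The forecaster reasoned that a primary C9 should be easy to reach from the back. It expected the adjacent carbonyl group to ease the saddle point through overlap of its pi system with the two changing bonds. The forecaster thought that a large, polarizable sulfur would leave the forming S7-C9 bond long at the transition state. It reasoned that C9-Br5 would stretch substantially but not enormously, since bromide should be a good leaving group. The forecaster inferred a figure for each of these two lengths. The forecaster inferred a figure for the barrier from the neutral pair, the good leaving group and the activated primary carbon. The forecaster judged that bond making and bond breaking would be comparably advanced, and that the transition state would be central.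

What does the calculated saddle point look like? The calculation locates it with a single imaginary frequency of 389i cm-1, and along the path the bonds change in one stage. The bond that breaks is the natural place to begin. Partner B opens with a C9-Br5 distance of 1.99 Å at the reactant end of the path. At the saddle point the same bond shows a C9-Br5 distance of 2.46 Å at the transition state. The forecast of 2.40 Å for C9-Br5 was 0.06 Å too short, which counts as a hit.

The bond that forms comes next. The optimised structure has an S7-C9 distance of 2.45 Å. The forecast of 2.40 Å for S7-C9 was 0.05 Å too short, which counts as a hit. The path ends with an S7-C9 distance of 1.83 Å at the product end of the path.

Next comes the motion across the saddle point. S7-C9 makes up 54% of the stretching of the two forming and breaking bonds in the imaginary mode, and C9-Br5 makes up 46% of the stretching of the two forming and breaking bonds in the imaginary mode.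

The charges are IAO charges and the bond orders are of Wiberg's kind, in the IAO basis, at B3LYP-D3(BJ)/ma-def2-SVP (with p functions on hydrogen). How far has each bond travelled by this measure? The saddle point carries an S7-C9 bond order of 0.39 at the transition state and a C9-Br5 bond order of 0.46. S7-C9 has covered 40% of the way to its product bond order, and C9-Br5 has covered 52% of the way to its product bond order. On average the two forming and breaking bonds stand at 46% of their change in bond order. On the position of this point along the path, the blind forecast that the transition state would be central holds: the saddle point is central.

The frontier orbitals of the two partners are the next question. Which pairing of occupied and empty orbitals lies closer in energy? On one side the calculation has the HOMO of partner A at -6.2 eV at B3LYP-D3(BJ)/ma-def2-SVP (with p functions on hydrogen), facing the LUMO of partner B at -2.0 eV at B3LYP-D3(BJ)/ma-def2-SVP (with p functions on hydrogen). The opposite pairing brings the HOMO of partner B at -7.5 eV at B3LYP-D3(BJ)/ma-def2-SVP (with p functions on hydrogen), facing the LUMO of partner A at 0.3 eV at B3LYP-D3(BJ)/ma-def2-SVP (with p functions on hydrogen). The gap from the HOMO of partner B to the LUMO of partner A at B3LYP-D3(BJ)/ma-def2-SVP (with p functions on hydrogen), 7.8 eV, is larger than the gap from the HOMO of partner A to the LUMO of partner B at B3LYP-D3(BJ)/ma-def2-SVP (with p functions on hydrogen), 4.3 eV.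

Turning to energies, barriers are counted from the separated molecules; unless something else is named they are given in electronic energy, in a conductor-like polarizable continuum model of acetonitrile, at ωB97M-V/def2-TZVP//B3LYP-D3(BJ)/ma-def2-SVP (with p functions on hydrogen); the geometries were optimised in that medium too. What does it cost each partner to reach the saddle-point geometry? The answer comes partner by partner: the electronic distortion energy of partner B at B3LYP-D3(BJ)/ma-def2-SVP (with p functions on hydrogen) in a conductor-like polarizable continuum model of acetonitrile, 21.1 kcal/mol, is larger than that of partner A, 0.3 kcal/mol. The contact between the two brings an electronic interaction energy of -16.0 kcal/mol between the two distorted partners at the transition state at B3LYP-D3(BJ)/ma-def2-SVP (with p functions on hydrogen) in a conductor-like polarizable continuum model of acetonitrile.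

And what does the step deliver overall? The two sides of the equation stand apart by a reaction energy in electronic energy between the separate, relaxed molecules of the two sides at ωB97M-V/def2-TZVP//B3LYP-D3(BJ)/ma-def2-SVP (with p functions on hydrogen) in a conductor-like polarizable continuum model of acetonitrile that comes to -9.0 kcal/mol.

How high, finally, is the barrier? Two figures close the account. One is a barrier of 5.5 kcal/mol in electronic energy above the separated molecules at B3LYP-D3(BJ)/ma-def2-SVP (with p functions on hydrogen) in a conductor-like polarizable continuum model of acetonitrile. The other is a barrier of 13.2 kcal/mol in electronic energy above the separated molecules at ωB97M-V/def2-TZVP//B3LYP-D3(BJ)/ma-def2-SVP (with p functions on hydrogen) in a conductor-like polarizable continuum model of acetonitrile. The blind forecast of 20.0 kcal/mol for the barrier in electronic energy above the separated molecules at ωB97M-V/def2-TZVP//B3LYP-D3(BJ)/ma-def2-SVP (with p functions on hydrogen) in a conductor-like polarizable continuum model of acetonitrile was 6.8 kcal/mol too high.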